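Question: which bonds change in the step `[CH3:9][OH:8].C[C:1](CC(F)(F)F)=[O:4]>>[CH2:9]=[O:8].C[C@@H:1](CC(F)(F)F)[OH:4]`, and what does the calculation give for its barrier?

The alcohol `[CH3:9][OH:8]` is methanol: C9 bears three hydrogens, H9 among them, and the hydroxyl oxygen O8, which carries H8. The ketone `C[C:1](=[O:4])CC(F)(F)F` has its carbonyl carbon C1 joined to O4 by a double bond and flanked by a methyl group and a methylene group, and that methylene group bears the trifluoromethyl group. The step drawn here, read from left to right, is an uncatalysed transfer of two hydrogens from an alcohol to a carbonyl group.

H9-C9 breaks and H9-C1 forms: H9 passes from C9 to C1. O8-H8 breaks and H8-O4 forms: H8 passes from O8 to O4. C9-O8 rises to a double bond, and methanol becomes formaldehyde, `[CH2:9]=[O:8]`. C1-O4 drops to a single bond, and the ketone becomes the alcohol `C[C@H:1]([OH:4])CC(F)(F)F`, whose C1 carries the methyl group, the methylene group, the former H9 and the hydroxyl oxygen O4, which bears the former H8. C1 is drawn there as a stereocentre with one configuration.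

Barriers are told in electronic energy, at B3LYP-D3(BJ)/def2-SVP; each barrier stands above the separated molecules; nothing was optimised in a solvent model: the gas-phase geometries are kept, and the energy in such a model is computed on them as they are. The barrier of this step is 22.6 kcal/mol in the gas phase, 25.1 kcal/mol in a conductor-like polarizable continuum model of acetonitrile: the change of medium shifts the barrier by +2.5 kcal/mol. With 249 steps of this class counted, the median shift of the barrier is +2.4 kcal/mol; eight of ten lie between +1.7 kcal/mol and +3.0 kcal/mol; this step, itself counted, lies within that span. Should a further step of the class come up, to get the barrier in the conductor-like model of acetonitrile, add 2.4 kcal/mol to the one in the gas phase; the margin on that is 0.7 kcal/mol, the farthest that the span runs from its median; what the margin covers is the shift's spread among the counted steps, not a model's error. This step's barrier by the rule is 22.6 kcal/mol plus 2.4 kcal/mol, which is 25.0 kcal/mol; the calculation in the conductor-like model of acetonitrile gives 25.1 kcal/mol; the two lie 0.1 kcal/mol apart, inside the margin; had nothing been added, 2.5 kcal/mol would lie between the two. B3LYP-D3(BJ)/def2-SVP puts this step's gas-phase barrier too low: on the same geometries ωB97M-V/def2-TZVP gives 32.1 kcal/mol.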